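With one ring bond to break, does the barrier depend on whether the opening gives the Z-alkene or the E-alkene? The discussion starts from `CC(C)[C@@:5]1(C)[C:3](C)=[CH:7][C:9]1=O` on the Z-alkene path and from `CC(C)[C@:5]1(C)[C:3](C)=[CH:7][C:9]1=O` on the E-alkene path. The two drawings differ in the configuration marked at C5, but they are simply mirror images, and either enantiomer can take either path. The ring as drawn has four atoms. It runs through C5, C3, C7 and C9: C9 carries the carbonyl oxygen, C7 a hydrogen, C3 a methyl group, and C5 both a methyl group and an isopropyl group.

The Z-alkene path is drawn as `CC(C)[C@@:5]1(C)[C:3](C)=[CH:7][C:9]1=O>>CC(C)/[C:5](C)=[C:3](/C)[CH:7]=[C:9]=O`, and the E-alkene path as `CC(C)[C@:5]1(C)[C:3](C)=[CH:7][C:9]1=O>>CC(C)/[C:5](C)=[C:3](\C)[CH:7]=[C:9]=O`. C9-C5 breaks. C9-C7 rises to a double bond, C3-C5 rises to a double bond, and C7-C3 drops to a single bond. In each product C9 carries two double bonds, one to oxygen and one to C7.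

The fork therefore lies in the name of the alkene and not in the bonds. At one end of C3-C5 stand the methyl group and the chain through C7; at the other stand the methyl group and the isopropyl group. The Z-alkene and the E-alkene differ in how these pairs are arranged across that bond. A drawing fixes which bonds change; it gives neither the height of a barrier nor the place of a transition state along the path.

Bond orders can trace the change along each path, and by bond order is meant the Wiberg bond order in the IAO basis, at B3LYP-D3(BJ)/def2-SVP. How far has C9-C5 come at each transition state, how high is each barrier, and do the two paths part on either count?

Taking the Z-alkene path to its saddle point, the calculation finds that C9-C5 stands at 60% of its change in bond order at the Z-alkene transition state. Turning to the E-alkene path, C9-C5 stands at 59% of its change in bond order at the E-alkene transition state.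

The energy of reaching these two structures is the next question. What follows is electronic energy at ωB97M-V/def2-TZVP on geometries from B3LYP-D3(BJ)/def2-SVP in the gas phase, with each barrier counted from the reactant at its lowest located minimum, wherever nothing else is named. In the calculation, the barrier in electronic energy above the reactant at its lowest located minimum at ωB97M-V/def2-TZVP//B3LYP-D3(BJ)/def2-SVP in the gas phase on the Z-alkene path, 33.3 kcal/mol, and that on the E-alkene path, 33.6 kcal/mol, are about the same. Set against each other, the barrier in electronic energy above the reactant at its lowest located minimum at ωB97M-V/def2-TZVP//B3LYP-D3(BJ)/def2-SVP in the gas phase of the E-alkene path and that of the Z-alkene path lie 0.3 kcal/mol apart, which counts as about the same. The Z-alkene path and the E-alkene path lie too close to name a winner.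

What, then, of the transition states themselves? Where does each one stand along its own path? For the first of the two, the Z-alkene transition state is late, and for the second, the E-alkene transition state is central. And how do the two shares of the breaking bond look when set side by side? The share of its change in bond order that C9-C5 has made at the Z-alkene transition state, 60%, and that at the E-alkene transition state, 59%, are about the same.

The two products remain to be compared with their reactants. For the step as a whole, the reaction energy in electronic energy between the reactant and the product, each at its lowest located minimum at ωB97M-V/def2-TZVP//B3LYP-D3(BJ)/def2-SVP in the gas phase on the Z-alkene path, 4.3 kcal/mol, and that on the E-alkene path, 4.1 kcal/mol, are about the same. From the method that supplied the geometries, the barrier in electronic energy above the reactant at its lowest located minimum at B3LYP-D3(BJ)/def2-SVP in the gas phase on the Z-alkene path, 29.8 kcal/mol, and that on the E-alkene path, 30.2 kcal/mol, are about the same.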